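Which bonds have to be made and broken in `Fc1ccccc1S[C:5]([O:4][CH2:7][CH:1]=[CH2:3])=[S:9]>>Fc1ccccc1S[C:5](=[O:4])[S:9][CH2:3][CH:1]=[CH2:7]`? S9-C3 has to form and O4-C7 has to break.

As drawn, from left to right, this step is a [3,3] rearrangement of an O-allylic thiono compound to the S-allylic thiolo compound, drawn as one step.

What is the reactant? Its central carbon C5 carries three heteroatoms: O4 by a single bond, S9 by a double bond, and a further sulfur atom that ties it to a benzene ring. That benzene ring has a fluorine on the carbon next to the one holding the sulfur. O4 bears a three-carbon chain in which C7 is a methylene, C1 a methine and C3 a terminal methylene, with C1 and C3 doubly bonded.

What does the product look like at these atoms? C5-O4 rises to a double bond and S9-C5 drops to a single bond. C7-C1 rises to a double bond and C1-C3 drops to a single bond.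

Which end of the chain carries the heteroatom on each side? C7 is bonded to O4 in the reactant and C3 is bonded to S9 in the product, so the chain is joined through opposite ends on the two sides, and C7 is the terminal methylene of the product.

One level serves throughout, B3LYP-D3(BJ)/def2-SVP, and the energies are electronic; as its zero a barrier has the reactant at its lowest located minimum; no structure was relaxed in a solvent model: each such model acts on the gas-phase geometries as they are.

In the gas phase this step's barrier is 24.4 kcal/mol; in a conductor-like polarizable continuum model of toluene it is 23.6 kcal/mol: the change of medium shifts the barrier by -0.8 kcal/mol.

In the class as counted, 367 steps, eight of ten shifts lie from -1.3 kcal/mol to -0.3 kcal/mol, around a median of -0.9 kcal/mol; this step is one of the counted; it lies within that span.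

For a further step that belongs to this class, take 0.9 kcal/mol off the value in the gas phase, and the result estimates that step's barrier in the conductor-like model of toluene, the margin being 0.6 kcal/mol, the farthest that the span runs from its median; the margin is as wide as the shift scatters in the class and says nothing of a model's accuracy; more than half of the median shift is margin here (0.6 kcal/mol of 0.9 kcal/mol): the direction carries to a further step, the size much less so.

This step's barrier by the rule is 24.4 kcal/mol less 0.9 kcal/mol, which is 23.5 kcal/mol, and the calculation in the conductor-like model of toluene has 23.6 kcal/mol, so that 0.1 kcal/mol lies between the two, inside the margin; the barrier in the gas phase, left as it is, lies 0.8 kcal/mol from the value computed in the conductor-like model of toluene. The path computed for this step runs through the boat saddle point.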